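`c1coc([C:1]([CH2:2][CH2:5][CH:4]=[CH2:6])=[CH2:3])n1`

C6-C3 has to be made and C5-C2 has to be broken in `c1coc([C:1]([CH2:2][CH2:5][CH:4]=[CH2:6])=[CH2:3])n1>>c1coc([C:1](=[CH2:2])[CH2:3][CH2:6][CH:4]=[CH2:5])n1`. As drawn, from left to right, this step is a Cope rearrangement. The molecules on the two sides of this step are the same, though atoms have changed places: the step is degenerate. The reactant is an open chain of six carbons, running C3, C1, C2, C5, C4, C6, with a double bond at each end of the chain: one between C1 and C3, the other between C4 and C6. C3 and C6 are terminal methylene carbons, C2 and C5 are the two methylene carbons in the middle of the chain, and C4 bears one hydrogen. C1 bears no hydrogen; it carries an oxazole ring, attached through the ring carbon that lies between the ring oxygen and the ring nitrogen. At the saddle point these six carbons are the reacting atoms, and they form a ring of six atoms in a boat shape. In the product, the new C6-C3 bond links two methylene carbons, C1-C3 and C6-C4 are single bonds, and C2-C1 and C4-C5 are double bonds, with C2 and C5 as terminal methylene carbons. In this class one molecule passes through the saddle point; its barriers here are measured from the reactant at its lowest located minimum, at B3LYP-D3(BJ)/def2-SVP, gas phase, on that level's own geometries and harmonic frequencies. No vibration is ever at rest; what all of them keep at absolute zero is the zero-point energy, and its change enters the barrier. In electronic energy the barrier is 38.7 kcal/mol, with zero-point energy 37.6 kcal/mol: this step's correction comes to -1.1 kcal/mol. The class is counted over 506 steps: their median correction is -1.1 kcal/mol, and four in five of them fall between -1.5 kcal/mol and -0.5 kcal/mol; the step told here lies inside that range. For a further step of the class: its electronic barrier less 1.1 kcal/mol, margin 0.6 kcal/mol: enough in at least four of five counted steps. 38.7 kcal/mol less 1.1 kcal/mol leaves 37.6 kcal/mol; computed: 37.6 kcal/mol; the gap, 0.0 kcal/mol, lies inside the margin.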